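Begin at the reactant end of the path, before any bond has started to change, and take the reaction with its reacting atoms labelled: `O=[C:6]1[CH2:5][CH:2]=[C:8]1c1ccoc1>>O=[C:6]=[C:8](c1ccoc1)[CH:2]=[CH2:5]`. As drawn, from left to right, this step is an electrocyclic ring opening of a cyclobutenone to a vinylketene.

What do you have on the left? Walk round the four-membered ring and you meet C6, C5, C2 and C8, in that order, and then you are back at C6. C6 is the carbonyl carbon, with its oxygen outside the ring. C5 is a methylene carbon with two hydrogens. C2 carries one hydrogen and a double bond to C8. C8 carries no hydrogen. It holds the one substituent of the ring, a furan ring bound through one of its carbons that does not touch the furan oxygen.

And on the right? The four carbons now stand in an open chain, in the order C6, C8, C2, C5. C6 has two double bonds, one to its oxygen and one to C8, and that is the ketene unit. C8 holds the furan ring on one side and a vinyl group, built from C2 and C5, on the other.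

Which bonds have to change to get you from left to right? Take them one at a time. C6-C5 breaks, and this is the one bond lost in the step, so the ring opens there. C6-C8 rises to a double bond. C2-C5 rises to a double bond as well. C8-C2 drops to a single bond. Notice what is missing from this list: no bond is drawn between atoms that were apart on the left, and no hydrogen moves from one carbon to another. The three bonds that stay join the same atoms at both ends and differ in order alone.

What stands on the reacting atoms as the step runs? At one end of the breaking bond you have C6 with its oxygen, and at the other C5 with its two hydrogens. At C8-C2 you have the furan ring on C8 and the single hydrogen on C2. The furan ring itself has no bond on the list of changes.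

A bond's progress is the share made of its change in Wiberg bond order from end to end of the path; the energies, electronic, in the gas phase, at B3LYP-D3(BJ)/def2-SVP, count from the minimum at the reactant end of the path. This step's barrier is 26.6 kcal/mol and its reaction energy +1.9 kcal/mol. At the saddle point C6-C5 measures 2.11 Å (bond order 0.44). At the saddle point the breaking bond has come 56% of its way; its class, 632 steps computed alike, has a median of 59%, with eight of ten from 56% to 63%: this step lies at the lower edge of that span, within a point of its end. These steps split at their median reaction energy, -1.5 kcal/mol: the half with the lower reaction energies has its saddle points at a median of 58%, the other half at 60%: in this class the bonds have come less far at the saddle points of the steps with the lower reaction energies; this step is of the half with the higher reaction energies. Its class beside two others computed alike, in the order of their median reaction energies; each gives that median and the median of how far the bonds have come at the saddle points: a 1,3-dipolar cycloaddition of a nitrile ylide to an alkene, 166 steps: -61.9 kcal/mol, 23%; a 1,3-dipolar cycloaddition of a diazo compound to an alkene, 657 steps: -23.3 kcal/mol, 34%; this step's class, 632 steps: -1.5 kcal/mol, 59%. Within 4 points of the median of this step's class: there lie eight of ten or more of its steps, and so much a next step of the class has to allow for; less far the lower that next step's reaction energy. At the more reliable ωB97M-V/def2-TZVP the median reaction energy for the 1,3-dipolar cycloaddition of a nitrile ylide to an alkene would be about -70 kcal/mol in place of -61.9 kcal/mol. At ωB97M-V/def2-TZVP the median reaction energy for the 1,3-dipolar cycloaddition of a diazo compound to an alkene would be about -31 kcal/mol in place of -23.3 kcal/mol.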